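`c1cncc([N+:5](=[CH2:4])[CH-:6]/[CH:10]=[CH:3]\[CH3:7])c1`

Student: What happens in this molecule, with a methyl group at one end of its chain and a methylene group at the other, and how high is the way across?

Tutor: Let us begin with what the drawing gives us. N5 carries three groups: a pyridine ring, the methylene carbon C4 joined by a double bond, and C6 joined by a single bond. N5 bears the formal positive charge and C6 the formal negative charge. From C6 the chain runs on to C10, then by a double bond to C3, and C3 holds the methyl carbon C7. One of the hydrogens on C7 is named H7. Count along the atoms from C7 through C3, C10, C6 and N5 to C4, and you reach six atoms.

Here are both sides of the step as drawn: `c1cncc([N+:5](=[CH2:4])[CH-:6]/[CH:10]=[CH:3]\[CH3:7])c1>>c1cncc([N:5]([CH3:4])/[CH:6]=[CH:10]\[CH:3]=[CH2:7])c1`. The step drawn here, read from left to right, is a [1,6] shift of hydrogen from a methyl group, cis to the dipole on the far carbon of the vinyl group, to the methylene end of a vinyl azomethine ylide, giving an N-methyl-1-aminodiene.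

Now compare the two sides atom by atom. The H7-C7 bond breaks and the H7-C4 bond forms. On the right of the arrow, C7-C3 rises to a double bond, C10-C6 rises to a double bond, C3-C10 drops to a single bond and N5-C4 drops to a single bond. N5 and C6 carry no formal charge there. C4 is now a methyl group on N5, and the carbons from C6 to C7 make up the diene.

To walk along the path, we need to agree on how to read its numbers. Unless the sentence names something else, read every energy as electronic energy at B3LYP-D3(BJ)/def2-SVP in the gas phase and every barrier as measured from the minimum at the reactant end of the path. Bond orders are Wiberg bond orders in the IAO basis.

Look at H7 and its two carbons, C7 and C4: once 3% of the stretch of the path in which the bonds change lies behind, the electronic energy at B3LYP-D3(BJ)/def2-SVP in the gas phase has come to 0.9 kcal/mol above the minimum at the reactant end of the path; H7-C4 measures 1.92 Å (bond order 0.11), H7-C7 measures 1.13 Å (0.83).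

Where does the transition state lie? 32% of the stretch of the path in which the bonds change lies before the transition state.

How high does it stand? The computed path has a barrier of 2.4 kcal/mol in electronic energy above the minimum at the reactant end of the path at B3LYP-D3(BJ)/def2-SVP in the gas phase. Beside it stands a barrier of 5.0 kcal/mol in electronic energy above the minimum at the reactant end of the path at ωB97M-V/def2-TZVP//B3LYP-D3(BJ)/def2-SVP in the gas phase.

How far have the bonds to H7 moved at that saddle point? At the transition state the two forming and breaking bonds stand, on average, at 28% of their change in bond order; under 40% counts as early and over 60% as late, so it is early; the per cent of the stretch measures something else, the place on the way. The path runs in one stage.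

Now return to H7, with C4 and C7 in view: once 95% of the stretch of the path in which the bonds change lies behind, the electronic energy at B3LYP-D3(BJ)/def2-SVP in the gas phase has come to 21.5 kcal/mol below the minimum at the reactant end of the path; H7-C4 measures 1.10 Å (bond order 0.90), H7-C7 measures 2.00 Å (0.04).

The point at 95% of that stretch is not the path's end: its energy stands 5.0 kcal/mol above the minimum at the product end of the path. The step as a whole has a -26.5 kcal/mol reaction energy in electronic energy between the minima at the two ends of the path at B3LYP-D3(BJ)/def2-SVP in the gas phase.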